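The question is how high the barrier of the step `CC/[N:2]=[C:9](\C)[N:4](C)[C:1](=O)C(C)C>>CC[N:2](/[C:9](C)=[N:4]/C)[C:1](=O)C(C)C` lies and what its transition state looks like. The forecaster thought that the substituents on the two nitrogens were nearly alike, an ethyl group on N2 and a methyl group on N4. It reasoned that the step should be close to thermoneutral, with the product differing from the reactant only in which alkyl nitrogen bears the acyl group.

As drawn, from left to right, this step is a 1,3-shift of an acyl group between the two nitrogens of an amidine.

In the reactant, C1 bears the carbonyl oxygen and the isopropyl group and is bonded to N4. N4 also carries a methyl group and is bonded to C9. C9 bears a methyl group and is double-bonded to N2, which carries the ethyl group. In the product, C1 is bonded to N2 and C9 is double-bonded to N4. So C1-N2 forms, C1-N4 breaks, N4-C9 rises to a double bond and C9-N2 drops to a single bond. Neither side carries a formal charge, and the same groups stand on both sides.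

The forecaster pictured the lone pair on N2 adding to C1 as N4 departed. It reasoned that so nearly degenerate a rearrangement should have a central transition state. It expected the two carbon-nitrogen distances at C1 to be almost equal, with the forming bond marginally longer than the breaking one. A cyclic arrangement of C1, N2, C9 and N4 would force acute angles at C1 and C9. The forecaster argued that this arrangement would hinder overlap between the N2 lone pair and the carbonyl antibonding orbital. It concluded that this should cost energy despite the favourable intramolecular geometry. The isopropyl group at C1 and the ethyl group on N2 were expected to raise the barrier further.

How long are the two bonds at C1 along the path? The path opens with C1-N4 at 1.40 Å at the reactant end of the path. The saddle point has C1-N4 at 1.67 Å at the transition state, and the forecast of 1.88 Å for C1-N4 is 0.21 Å longer than the calculated value. For the bond to N2, the calculation has C1-N2 at 1.76 Å. The forecast of 1.92 Å for C1-N2 is 0.16 Å longer than the calculated value. Set side by side, C1-N4 at the transition state, 1.67 Å, is shorter than C1-N2, 1.76 Å. Subsequently the path reaches C1-N2 at 1.40 Å at the product end of the path.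

The next question concerns the electrons of the reacting atoms. The charges are IAO charges and the bond orders are of Wiberg's kind, in the IAO basis, at B3LYP-D3(BJ)/def2-SVP. C1 carries 0.42 e on C1 at the reactant end of the path and then 0.44 e on C1 at the transition state. N4 carries -0.18 e on N4 at the reactant end of the path and then -0.22 e on N4 at the transition state. N2 carries -0.32 e on N2 at the reactant end of the path and then -0.26 e on N2 at the transition state.

How far have the bonds moved at the saddle point? The two bonds at C1 come to a C1-N2 bond order of 0.56 and a C1-N4 bond order of 0.65. The two bonds at C9 come to an N4-C9 bond order of 1.40 and a C9-N2 bond order of 1.43. In terms of progress, C1-N2 stands at 48% of its change in bond order, and C1-N4 stands at 43% of its change in bond order. On average the two forming and breaking bonds stand at 46% of their change in bond order, with a synchronicity of 0.94 at the transition state. The blind forecast that the transition state would be central holds: the saddle point is central.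

The height of the barrier remains to be answered. Here energies are given in free energy (low modes after Grimme, 1 atm) at ωB97M-V/def2-TZVP//B3LYP-D3(BJ)/def2-SVP in the gas phase, unless something else is named, and a barrier is counted from the reactant at its lowest located minimum. A continuum medium comes first. In the calculation, going from the gas phase to a conductor-like polarizable continuum model of toluene at B3LYP-D3(BJ)/def2-SVP, in electronic energy, lowers the barrier, counted from the reactant at its lowest located minimum, by 1.6 kcal/mol. For the second medium, going from the gas phase to a conductor-like polarizable continuum model of acetonitrile at B3LYP-D3(BJ)/def2-SVP, in electronic energy, lowers the barrier, counted from the reactant at its lowest located minimum, by 3.0 kcal/mol. The energy of the step itself comes last. With the saddle point and the minima on both sides kept as optimised at B3LYP-D3(BJ)/def2-SVP, the barrier in free energy (low modes after Grimme, 1 atm) above the reactant at its lowest located minimum in the gas phase comes to 26.1 kcal/mol at B3LYP-D3(BJ)/def2-SVP, 27.8 kcal/mol at M06-2X/6-311+G(d,p), 28.9 kcal/mol at M06-2X/6-31G(d), 25.2 kcal/mol at ωB97X-D/def2-SVP and 26.7 kcal/mol at ωB97M-V/def2-TZVP. The blind forecast of 29.0 kcal/mol for the barrier in free energy (low modes after Grimme, 1 atm) above the reactant at its lowest located minimum at ωB97M-V/def2-TZVP//B3LYP-D3(BJ)/def2-SVP in the gas phase lies 2.3 kcal/mol over the calculated value.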